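What sits on the reacting atoms of `CC[C:3](C)=[N+:8]=[N-:9].CC(C)C[C:5]#[CH:4]>>CC[C@:3]1(C)[N:8]=[N:9][C:5](CC(C)C)=[CH:4]1`? C3 carries a methyl and an ethyl group and is drawn double-bonded to N8, while N9 stands at the end of the chain with no substituent. On the alkyne, C5 bears an isobutyl group and C4 bears one hydrogen. What has to change? C3-C4 and N9-C5 form, C3-N8 drops to a single bond, and C4-C5 goes from a triple to a double bond. The drawn product is a ring of five atoms, `CC[C@@:3]1(C)[CH:4]=[C:5](CC(C)C)[N:9]=[N:8]1`, with both alkyl groups on C3. As drawn, from left to right, this step is a 1,3-dipolar cycloaddition of a diazo compound to an alkyne.

What should such a pair cost? From the structures one would expect the two alkyl groups on C3 to raise the filled orbital of the dipole and make it a better nucleophile. An alkyne with only an alkyl group on it should bring no electronic activation. Turning C3 quaternary should add a further cost. The forecaster expected a barrier somewhat above that of the simplest parent cycloaddition. The forecaster reasoned that two pi bonds would be traded for two new sigma bonds and that the diazo group would shed its energy penalty, so the step should release energy. The forecaster thought the product could gain no extra stabilisation from a tautomer, so that release should be tempered.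

So how high is the barrier, and what exactly is being quoted? Here, unless something else is named, an energy here is an electronic energy at ωB97M-V/def2-TZVP on geometries from B3LYP-D3(BJ)/def2-SVP in the gas phase and a barrier is counted from the separated molecules. The calculation finds a barrier that comes to 11.8 kcal/mol in electronic energy above the separated molecules at ωB97M-V/def2-TZVP//B3LYP-D3(BJ)/def2-SVP in the gas phase. The blind forecast of 18.5 kcal/mol for the barrier in electronic energy above the separated molecules at ωB97M-V/def2-TZVP//B3LYP-D3(BJ)/def2-SVP in the gas phase turned out 6.7 kcal/mol too high.

Where else can the count start? The two partners also form a complex. That starting point yields a barrier that comes to 16.9 kcal/mol in electronic energy above the complex of the two partners at ωB97M-V/def2-TZVP//B3LYP-D3(BJ)/def2-SVP in the gas phase. How far apart do the two zeros lie on the geometries' own level? Counted from the complex of the two partners the barrier in electronic energy at B3LYP-D3(BJ)/def2-SVP in the gas phase is 6.7 kcal/mol higher than counted from the separated molecules. The depth of the complex is no sharp number here: in a double-zeta basis close partners borrow each other's basis functions, and that lowers both the complex and the transition state by a few kcal/mol against the separated molecules.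

Next, what does the method contribute? Keeping the structures of the saddle point and of the minima on both sides as B3LYP-D3(BJ)/def2-SVP gave them, the barrier in electronic energy above the separated molecules in the gas phase is 8.8 kcal/mol at B3LYP-D3(BJ)/def2-SVP, 11.2 kcal/mol at B3LYP-D3(BJ)/def2-TZVP, 13.7 kcal/mol at M06-2X/def2-TZVP, 8.2 kcal/mol at PBE0-D3(BJ)/def2-SVP and 11.8 kcal/mol at ωB97M-V/def2-TZVP. What does a change of basis alone do? In electronic energy in the gas phase, the change from B3LYP-D3(BJ)/def2-SVP to B3LYP-D3(BJ)/def2-TZVP//B3LYP-D3(BJ)/def2-SVP raises the barrier, counted from the separated molecules, by 2.4 kcal/mol. And a change of functional and basis at once? In electronic energy in the gas phase, the change from B3LYP-D3(BJ)/def2-SVP to M06-2X/def2-TZVP//B3LYP-D3(BJ)/def2-SVP raises the barrier, counted from the separated molecules, by 4.9 kcal/mol. And a change of functional alone? In electronic energy in the gas phase, the change from B3LYP-D3(BJ)/def2-SVP to PBE0-D3(BJ)/def2-SVP//B3LYP-D3(BJ)/def2-SVP moves the barrier, counted from the separated molecules, by 0.6 kcal/mol: the two values count as about the same.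

Where does the step lead? The path ends with a reaction energy that comes to -53.1 kcal/mol in electronic energy between the minima at the two ends of the path at ωB97M-V/def2-TZVP//B3LYP-D3(BJ)/def2-SVP in the gas phase. The same path also carries a reaction energy that comes to -48.1 kcal/mol in electronic energy between the minima at the two ends of the path at B3LYP-D3(BJ)/def2-SVP in the gas phase. The two sides have a reaction energy that comes to -59.8 kcal/mol in electronic energy between the separate, relaxed molecules of the two sides at ωB97M-V/def2-TZVP//B3LYP-D3(BJ)/def2-SVP in the gas phase. The blind forecast of -42.0 kcal/mol for the reaction energy in electronic energy between the separate, relaxed molecules of the two sides at ωB97M-V/def2-TZVP//B3LYP-D3(BJ)/def2-SVP in the gas phase turned out 17.8 kcal/mol too high.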